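`C[C:4]#[N+:2][S-:7].COC(=O)[C:3](C1CC1)=[O:9]`

C4-C3 and S7-O9 are the bonds that have to be made, and none has to be broken outright, in the reaction `C[C:4]#[N+:2][S-:7].COC(=O)[C:3](C1CC1)=[O:9]>>COC(=O)[C@:3]1(C2CC2)[C:4](C)=[N:2][S:7][O:9]1`. The step drawn here, read from left to right, is a 1,3-dipolar cycloaddition of a nitrile sulfide to a carbonyl group. This way round is one of two ways in which these two partners could add; calculation alone does not settle which way such partners take in an experiment.

What are the two partners? In `C[C:4]#[N+:2][S-:7]` the reacting atoms form a chain: C4 bears a methyl group and a triple bond to N2, N2 carries a formal plus charge, and S7 at the other end carries a formal minus charge. In `COC(=O)[C:3](C1CC1)=[O:9]` the carbonyl carbon C3 is double-bonded to O9. C3 also bears a cyclopropyl group, which is a three-membered ring, and a methyl ester group attached through the ester's carbonyl carbon.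

Which end meets which? The carbon end of the chain, C4, joins C3, and the sulfur end, S7, joins O9. C4-N2 goes from triple to double as drawn, and C3-O9 drops to a single bond.

What is new in `COC(=O)[C@:3]1(C2CC2)[C:4](C)=[N:2][S:7][O:9]1`? A five-membered ring of C3, C4, N2, S7 and O9, with no formal charge on it. C3 is now a saturated ring carbon bearing the cyclopropyl and ester groups, and C4 bears its methyl group and a double bond to N2.

Geometries from B3LYP-D3(BJ)/def2-SVP; on them electronic energies in the gas phase, barriers from the separated molecules. Between B3LYP-D3(BJ)/def2-SVP and B3LYP-D3(BJ)/def2-TZVP this step's barrier moves by +3.3 kcal/mol: from 10.5 kcal/mol to 13.8 kcal/mol. Computed alike, 52 steps of its class show a median move of +3.3 kcal/mol; eight of ten moves range from +2.4 kcal/mol to +4.2 kcal/mol: this step lies inside that span. For a next step computed alike expect the barrier at B3LYP-D3(BJ)/def2-TZVP within 0.9 kcal/mol of its barrier at B3LYP-D3(BJ)/def2-SVP plus the class's median: in the class itself that held for eight of ten or more of the steps. Left as they are, this step's two barriers are 3.3 kcal/mol apart; counting the median in, the sum is 13.8 kcal/mol, the distance 0.0 kcal/mol: within the allowance. This step does not belong to the 52 steps counted.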